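Which bonds have to be made and broken in `C[C:3]#[N+:8][N-:2][C:7](c1ccccc1Cl)=[O:9]>>C[c:3]1[n:8][n:2][c:7](-c2ccccc2Cl)[o:9]1`, and what barrier does this step have in two kinds of calculation on one set of geometries? As drawn, from left to right, this step is a ring closure of an N-acyl nitrile imine to a 1,3,4-oxadiazole. One bond has to be made, C3-O9, and none has to be broken outright. Three bonds change in order instead: C3-N8, N2-C7 and C7-O9.

The reactant is a neutral molecule built on a chain of five heavy atoms, C3, N8, N2, C7 and O9, in that order. C3 bears a methyl group and is joined to N8 by a triple bond. N8 carries a formal positive charge and N2 a formal negative charge, and a single bond joins these two nitrogen atoms. N2 is joined to C7 by a single bond as well. C7 is the carbon of a carbonyl group with O9 as its oxygen, and it also bears a benzene ring with a chlorine atom on the ring carbon next to the one attached to C7. C3 and O9 are the two ends of the chain, so joining them closes a ring. No hydrogen moves in this step.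

The product is a neutral five-membered aromatic ring with no formal charges. In it, C7-O9 drops to a single bond, N2-C7 gains double-bond character, and C3-N8 is a bond of the ring. O9 is now bonded to both C3 and C7, C3 bears the methyl group, and C7 bears the chlorinated benzene ring.

Electronic energies in the gas phase, barriers from the reactant at its lowest located minimum; both levels on geometries from B3LYP-D3(BJ)/def2-SVP. From B3LYP-D3(BJ)/def2-SVP to ωB97M-V/def2-TZVP this step's barrier goes from 6.3 kcal/mol to 4.5 kcal/mol: by -1.8 kcal/mol. The class's own record, 49 steps computed alike: a median move of -1.4 kcal/mol, eight of ten from -2.2 kcal/mol to -1.3 kcal/mol: this step lies inside that span. What to allow for on a next step of this class computed alike: 0.8 kcal/mol around the barrier at B3LYP-D3(BJ)/def2-SVP with the class's median added, as in eight of ten or more of these steps. For this step too the sum came within the allowance: 4.9 kcal/mol, 0.4 kcal/mol from its barrier at ωB97M-V/def2-TZVP; without the median added the miss is 1.8 kcal/mol; this step is itself among the 49 steps counted.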